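In `[F:3][C:8][F:1].CC(C)(c1c(F)c(F)c(F)c(F)c1F)[C:9]#[CH:5]>>CC(C)(c1c(F)c(F)c(F)c(F)c1F)[C:9]1=[CH:5][C@:8]1([F:3])[F:1]`, F3 and F1 sit on C8, a hydrogen sits on C5, and C9 is joined to a carbon that bears two methyl groups and a pentafluorophenyl ring. As drawn, from left to right, this step is an addition of a singlet carbene to an alkyne (a cyclopropene forms).

What are the two molecules? The first, `[F:3][C:8][F:1]`, is difluorocarbene: C8 has two neighbours, both of them fluorine. The second, `CC(C)(c1c(F)c(F)c(F)c(F)c1F)[C:9]#[CH:5]`, is a terminal alkyne: C5 and C9 share the triple bond, and C5 is its open end.

What lies next to C9? The carbon attached to it has four neighbours: C9, two methyl carbons and one carbon of the aromatic ring. The other five carbons of that six-membered ring each carry a fluorine atom.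

Which bonds are new? Two bonds form, C8-C5 and C8-C9, and both of them end on the carbene carbon. The two ends of the triple bond carry different groups, and C8 binds to each of them in this one step. C5-C9 is a triple bond in the alkyne and a double bond in the product.

What does the product look like? In `CC(C)(c1c(F)c(F)c(F)c(F)c1F)[C:9]1=[CH:5][C@:8]1([F:3])[F:1]`, C5, C9 and C8 make a three-membered ring. C8 is the ring's saturated corner, with four neighbours, two of them fluorine. The side chain stands on C9.

Each barrier stands above the separated molecules; the barriers told here are electronic energies, all at B3LYP-D3(BJ)/def2-SVP; the structures are the gas-phase ones throughout, and a solvent model is laid on them in single-point calculations. For this step the calculation gives a barrier of 3.1 kcal/mol in the gas phase and of 4.5 kcal/mol in a conductor-like polarizable continuum model of acetonitrile, and the shift is +1.4 kcal/mol. With 101 steps of this class counted, the same change of medium shifts the barrier by +1.3 kcal/mol in the median, and by +0.9 kcal/mol to +1.7 kcal/mol in eight of ten; this step is one of the counted; it lies within that span. When a further step of the class is taken up, the estimate of the barrier in the conductor-like model of acetonitrile is the value in the gas phase plus 1.3 kcal/mol, in most cases within 0.4 kcal/mol, the span's greatest distance from the median; such a margin leaves the continuum model's own error aside. Carried out on this step, the rule gives 3.1 kcal/mol plus 1.3 kcal/mol, that is 4.4 kcal/mol, while the conductor-like model of acetonitrile gives 4.5 kcal/mol, so that 0.1 kcal/mol lies between the two, inside the margin; with nothing added the gap would be 1.4 kcal/mol.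

How often such an estimate holds was counted on some computed cases of the class; for further cases it may hold less often.

On the same geometries the more reliable ωB97M-V/def2-TZVP gives this step a gas-phase barrier of 10.2 kcal/mol.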